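`c12c(cccc1)[n:4][c:7]([n:1]2[CH2:8]C(Nc1cc(ccc1C)C(C)C)=O)-[c:5]1[cH:3]c(cc[c:9]1[Cl:2])Cl`

I start with the rings. A benzimidazole carries a dichlorophenyl ring at C7, the carbon between N1 and N4. A single bond joins C7 to C5 of that ring. From N1 an arm runs through the carbon bearing H8 to an amide, and the amide nitrogen holds a third benzene ring with methyl and isopropyl groups. Here is the drawing: `c12c(cccc1)[n:4][c:7]([n:1]2[CH2:8]C(Nc1cc(ccc1C)C(C)C)=O)-[c:5]1[cH:3]c(cc[c:9]1[Cl:2])Cl`. I watch C7-C5. The step is a rotation around the bond that joins two aromatic rings, through the plane. Around C7-C5, N1 bears a methylene carbon, N4 is bare, C9 bears a chlorine and C3 bears a hydrogen. Coordinates and energies were obtained with the neural network potential OrbMol v2.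

The forecaster took the flat form on this path as the easier of the arrangements with both rings in a single plane, with substituted N1 facing little H3 and Cl2 facing bare N4. It still saw strain there: H3 pressed against the methylene on N1, and the chlorine lone pairs pushed against the lone pair of N4. It reasoned that a plain alkylated phenyl benzimidazole already twists from the hydrogen contact alone, and that the added chlorine pushed the minimum further, with the amide arm folded aside. A weak contact of the amide hydrogen with the aryl ring seemed likely to add a little stabilisation to the start. Reaching the plane regained some conjugation, but the ring angles had to splay and the amide arm had to shift. It therefore settled on a middling barrier, well below the cost of the opposite flat form with chlorine against the substituted nitrogen, yet clearly above that of an unchlorinated ring.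

Now I turn to the calculation. The potential approximates ωB97M-V in def2-TZVPD. I begin with the geometry. At the transition state N1 faces C3 and N4 faces C9. In the form it leaves the twist about C7-C5 is about 65°, at the saddle point 2°, in the form it reaches about 65°. At the saddle point the torsion N1-C7-C5-C9 comes to -179°. I check each contact next. Where N1 passes C3, H8···H3 closes to 1.91 Å at the transition state. At the transition state, where N4 meets C9, N4···Cl2 is down to 2.85 Å. C7-C5 keeps the value 1.48 Å from start to end. At the saddle point the angle N1-C7-C5 comes to 126°; it is 121° in the form it leaves and 120° in the form it reaches. I hold the forecast against the start. For the twist at the start the guess came to 60°, about 5° too narrow. Gas-phase electronic energy is meant, measured from the first minimum. I read off a barrier of 11.4 kcal/mol. The path was traced from one starting conformer. The guess of 7.0 kcal/mol for the barrier lay 4.4 kcal/mol too low. The step ends 2.1 kcal/mol above its start. I also note a barrier of 9.3 kcal/mol for the way back. Only this passage was computed, not the one that brings N1 past C9.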